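`CC(C)(C)[C@@H:9]1[C:6](C)=[CH:7][O:4]1>>CC(C)(C)/[CH:9]=[C:6](\C)[CH:7]=[O:4]`

`CC(C)(C)O[C@@H:9]1[C:6](C)=[CH:7][O:4]1>>CC(C)(C)O/[CH:9]=[C:6](\C)[CH:7]=[O:4]`

As drawn, from left to right, either reaction is a four-electron ring opening of a 2H-oxete.

Both the tert-butyl member and the tert-butoxy member start from a four-membered oxygen heterocycle with one ring double bond and one methyl group. Going round the ring, O4 is bonded to C7, C7 to C6, C6 to C9, and C9 back to O4. C6 and C7 share the ring double bond, C6 bears the methyl group, C7 bears one hydrogen, and C9 is the saturated ring carbon and the one stereocentre. In both reactions O4-C9 breaks, and no bond forms between atoms that were unconnected, so the ring opens to a chain. O4-C7 rises to a double bond. C6-C9 rises to a double bond. C7-C6 drops to a single bond. The one group that is changed sits on C9, an atom of the breaking bond: the tert-butyl member has a tert-butyl group there, attached through carbon, and the tert-butoxy member has a tert-butoxy group, attached through oxygen. Each product is an open-chain unsaturated aldehyde, with C7 as the carbonyl carbon, the methyl group on C6, and the changed group and one hydrogen on C9.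

For either member a barrier is the height above the reactant at its lowest located minimum; no structure is optimised anew for either level: the geometries are those of B3LYP-D3(BJ)/def2-SVP; the barriers are given in electronic energy, in the gas phase; two barriers that lie 1.0 kcal/mol or less apart count as too close to call. At B3LYP/def2-SVP the barrier is 25.8 kcal/mol for the tert-butyl member and 11.5 kcal/mol for the tert-butoxy member; the gap is 14.3 kcal/mol, and the lower barrier is the tert-butoxy member's. At B3LYP-D3(BJ)/def2-SVP, the tert-butyl member has a barrier of 25.6 kcal/mol and the tert-butoxy member one of 11.3 kcal/mol; between the two lies a gap of 14.3 kcal/mol, the tert-butoxy member being the lower. From B3LYP/def2-SVP to B3LYP-D3(BJ)/def2-SVP the tert-butyl member's barrier moves by -0.2 kcal/mol and the tert-butoxy member's by -0.2 kcal/mol; the gap, the tert-butoxy member's barrier less the tert-butyl member's, stays at -14.3 kcal/mol: unchanged to the tenth. For the 368 pairs counted in this class, which 264 reactions make up, the same change of level moves a barrier by 0.5 kcal/mol in the median and a pair's gap by 0.2 kcal/mol, sizes without sign; eight of ten gaps move by 0.4 kcal/mol or less; where the gap is called at B3LYP/def2-SVP, in 294 pairs, the order holds at B3LYP-D3(BJ)/def2-SVP in 290, turns in none and is too close to call in 4; this pair is among those counted. As for a further pair of this class, the gap at B3LYP/def2-SVP carries over to B3LYP-D3(BJ)/def2-SVP as it is, within 0.4 kcal/mol in eight cases of ten; a barrier by itself moves by 0.5 kcal/mol in the median, at least twice as far as a gap (0.2 kcal/mol); none of these numbers says how accurate either level is. The gap of this pair moves by 0.0 kcal/mol, which lies within the 0.4 kcal/mol that covers eight cases of ten; the tert-butoxy member has the lower barrier at B3LYP/def2-SVP and at B3LYP-D3(BJ)/def2-SVP alike: the order holds.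

How often such an estimate holds was counted on some computed cases of the class; for further cases it may hold less often.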